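`[CH:8]#[N+:4][O-:1].C[C:3](c1ccc(OC(F)(F)F)cc1)=[S:6]>>C[C@@:3]1(c2ccc(OC(F)(F)F)cc2)[O:1][N:4]=[CH:8][S:6]1`

`Br[C:8]#[N+:4][O-:1].C[C:3](c1ccc(OC(F)(F)F)cc1)=[S:6]>>C[C@:3]1(c2ccc(OC(F)(F)F)cc2)[O:1][N:4]=[C:8](Br)[S:6]1`

Read from left to right, both reactions drawn here are of one class: each is a 1,3-dipolar cycloaddition of a nitrile oxide to a thiocarbonyl group.

The thiocarbonyl partner is the same in both reactions. Its carbon C3 is double-bonded to the sulfur S6 and also bears a methyl group and a phenyl ring, and that ring carries a trifluoromethoxy group para to C3. The other partner is a nitrile oxide, a linear chain of three heavy atoms: C8 is triple-bonded to N4, and N4 is singly bonded to O1, with a formal positive charge on N4 and a formal negative charge on O1. In the hydrogen member a hydrogen atom stands on C8; in the bromo member a bromine atom stands there. This is the one group that differs between the two, and it sits directly on a reacting atom. C8 is one end of the new bond C8-S6. Two bonds form in each reaction: C8-S6 and O1-C3. The S6-C3 bond drops to a single bond, and the triple bond C8-N4 becomes a double bond. Neither reaction breaks a bond outright as drawn. Each product holds a ring of five atoms, running C3, O1, N4, C8, S6 and back to C3. In this ring C3 carries the methyl group and the substituted phenyl ring, and C8 keeps its hydrogen atom in the hydrogen member and its bromine atom in the bromo member.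

For either member a barrier is the height above the separated molecules; no lower barrier is named where the two lie within 1.0 kcal/mol; the kind of energy and the medium stay the same throughout: electronic energy, in the gas phase; the geometries come from B3LYP-D3(BJ)/def2-SVP for both levels. At M06-2X/def2-TZVP, the hydrogen member has a barrier of 8.6 kcal/mol and the bromo member one of 6.3 kcal/mol, a gap of 2.3 kcal/mol with the bromo member as the lower. At ωB97M-V/def2-TZVP the calculation gives 6.6 kcal/mol for the hydrogen member and 3.6 kcal/mol for the bromo member; between the two lies a gap of 3.0 kcal/mol, the bromo member being the lower. Going from M06-2X/def2-TZVP to ωB97M-V/def2-TZVP, the barrier of the hydrogen member moves by -2.0 kcal/mol, that of the bromo member by -2.7 kcal/mol; the gap, the bromo member's barrier less the hydrogen member's, goes from -2.3 kcal/mol to -3.0 kcal/mol: a move of 0.7 kcal/mol. For the 50 pairs counted in this class, which 46 reactions make up, 2.2 kcal/mol is the median size of a barrier's move and 0.3 kcal/mol that of a gap's; eight of ten gaps move by 0.7 kcal/mol or less; of the 31 pairs whose gap is called at M06-2X/def2-TZVP, the order at ωB97M-V/def2-TZVP is the same in 31, the reverse in none and too close to call in none; this pair is among those counted. For a further pair of this class, what the gap is at M06-2X/def2-TZVP serves as the estimate at ωB97M-V/def2-TZVP, and eight of ten stay within 0.7 kcal/mol of that; a barrier by itself moves by 2.2 kcal/mol in the median, at least twice as far as a gap (0.3 kcal/mol); these numbers are on the change of level alone, not on how true either level is. Worked on this pair: a move of 0.7 kcal/mol, within the allowance of 0.7 kcal/mol; the bromo member has the lower barrier at M06-2X/def2-TZVP and at ωB97M-V/def2-TZVP alike: the order holds.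

How often such an estimate holds was counted on some computed cases of the class; for further cases it may hold less often.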